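Start with what sits on the reacting atoms, which the drawing of the two molecules and their product gives straight away: `[H]/[N:4]=[CH:1]\C.C/[CH:9]=[C:7](/C)N>>C[C@H:1]1[NH:4][C@@:7](C)(N)[C@H:9]1C`. In this step, as in every member of its class, a carbon-carbon bond forms, a carbon-nitrogen bond forms, a carbon-carbon double bond becomes a single bond and a carbon-nitrogen double bond becomes a single bond; the members are steps that start from two molecules, all from a public data set and recomputed here. Of a structure only the changing bonds, and which of them have an atom in common, decide on membership; 10 non-hydrogen atoms is the largest member's size. In the imine, C1 carries a methyl group and one hydrogen and is double-bonded to N4, and N4 carries one hydrogen. In the enamine, C7 carries a methyl group and an amino group, and C9, at the other end of the double bond, carries a methyl group and one hydrogen. A methyl group stands on each of the three reacting carbons, and the amino group stands on C7 alone. The two molecules join end to end: C9-C1 forms as a new bond between the imine carbon and the enamine carbon that bears the hydrogen, and C7-N4 forms as a new bond between the imine nitrogen and the carbon that bears the amino group. In the same step C7-C9 drops to a single bond and C1-N4 drops to a single bond. The product, `C[C@H:1]1[NH:4][C@@:7](C)(N)[C@H:9]1C`, is an azetidine, a four-membered ring of C1, N4, C7 and C9, drawn with a set configuration at C1, C7 and C9. In it N4 bears one hydrogen between two ring carbons, C7 bears two nitrogens and a methyl group, and C1 and C9 each bear a methyl group and one hydrogen. Measured from the separated molecules, the two barriers share one level, B3LYP-D3(BJ)/def2-SVP, which also gave geometries and harmonic frequencies; each gas counts as ideal, 1 atm, 298.15 K; in this class two molecules meet at the saddle point. To reach a free energy of activation the electronic barrier is corrected for zero-point energy, for thermal enthalpy and, through minus the temperature times its change, for entropy. In electronic energy the barrier is 44.3 kcal/mol, in free energy 58.6 kcal/mol: this step's correction comes to +14.3 kcal/mol. Two molecules become one unit at the saddle point, so free motion turns into vibration: the entropy term alone comes to +14.3 kcal/mol. +13.4 kcal/mol is the median correction over 82 of the class's steps, and +12.1 kcal/mol to +14.4 kcal/mol holds four in five of them; the step told here lies inside that range. To estimate a further step of this class, add 13.4 kcal/mol to its electronic barrier and expect to be within 1.3 kcal/mol, as for at least four in five counted steps. Tried on this step: 44.3 kcal/mol and 13.4 kcal/mol add up to 57.7 kcal/mol; the calculation gives 58.6 kcal/mol: 0.9 kcal/mol off, inside the margin.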